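In `O=[C:9]=[C:3](Cl)Cl.CC(C)(c1ccoc1)[C:2]#[CH:5]>>CC(C)(c1ccoc1)[C:2]1=[CH:5][C:9](=O)[C:3]1(Cl)Cl` the bonds to be made are C3-C2 and C9-C5. The ketene carbon C9 meets C5, the terminal carbon of the alkyne that bears the hydrogen, and C3, the carbon with the two chlorines, meets C2. C3-C9 drops to a single bond, and C5-C2 goes from the triple bond of the alkyne to the double bond of the ring. The product carries a four-membered ring.

The partner `O=C=C(Cl)Cl` is common to both reactions. What is varied sits on the alkyne: `[CH:5]#[C:2]C(C)(C)c1ccoc1` carries a 3-furyl group where `[CH:5]#[C:2]C(C)(C)C(F)(F)F` carries a trifluoromethyl group. In each case the group stands on the carbon that also holds the two methyl groups, and that carbon is bonded to C2. The group therefore sits on no atom that gains a bond: one carbon lies between it and C2. How high is the barrier in each member? Does an exchange at this distance reach the reacting atoms at all, and which of the two new bonds answers to it, if either?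

For the energies, unless something else is named, an energy here is an electronic energy at ωB97M-V/def2-TZVP on geometries from B3LYP-D3(BJ)/def2-SVP in the gas phase and a barrier is counted from the separated molecules. Across the pair, from the trifluoromethyl member to the 3-furyl member the barrier in electronic energy above the separated molecules at ωB97M-V/def2-TZVP//B3LYP-D3(BJ)/def2-SVP in the gas phase goes down by 2.9 kcal/mol, from 16.7 kcal/mol to 13.8 kcal/mol.

The transition states come next. By bond order is meant the Wiberg bond order in the IAO basis, by charge the IAO charge, at B3LYP-D3(BJ)/def2-SVP. On the path, the transition state is early in both members. The forming bond nearest the varied group is C3-C2, the one to ask about to begin with, and C9-C5 stands on the far side of the alkyne from that group. How do the two compare in each member? At the transition state of the 3-furyl member, C9-C5 is further along than C3-C2, and at the transition state of the trifluoromethyl member, C3-C2 is less advanced than C9-C5. How evenly do the two bonds change? The synchronicity at the transition state of the trifluoromethyl member, 0.35, is larger than that at the transition state of the 3-furyl member, 0.29.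

Several other quantities at the saddle point can be set side by side, and here the two members are about the same in the mean share of their change in bond order that the two forming bonds have made, the charge on C3, the charge on C9 and the charge on C2, all at the transition state. The charge at C5 can be read across the pair as well: the 3-furyl member has -0.18 e on C5 at the transition state of the 3-furyl member, and the trifluoromethyl member has -0.16 e on C5 at the transition state of the trifluoromethyl member.

Where does the step end? For the product, the reaction energy in electronic energy between the separate, relaxed molecules of the two sides at ωB97M-V/def2-TZVP//B3LYP-D3(BJ)/def2-SVP in the gas phase for the 3-furyl member, -57.6 kcal/mol, is lower than that for the trifluoromethyl member, -56.5 kcal/mol.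

Readers may weigh the gap in barriers against a second pair of numbers, where the barrier in electronic energy above the separated molecules at B3LYP-D3(BJ)/def2-SVP in the gas phase for the 3-furyl member, 6.3 kcal/mol, is lower than that for the trifluoromethyl member, 9.7 kcal/mol.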